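Which bonds change, and between which labelled atoms, in the step `C[C@H:6]1[N:4]=[N:7][CH2:2][CH:9]=[C:3]1C(F)(F)F>>C/[CH:6]=[C:3](/C(F)(F)F)[CH:9]=[CH2:2].[N:4]#[N:7]`, and what does the calculation give for its barrier? In the reactant `C[C@H:6]1[N:4]=[N:7][CH2:2][CH:9]=[C:3]1C(F)(F)F` a methyl group and one hydrogen sit on C6, a stereocentre as drawn, and the trifluoromethyl group sits on C3, the neighbouring ring carbon, as its only substituent.

The step drawn here, read from left to right, is a retro-Diels-Alder loss of dinitrogen from a 3,6-dihydropyridazine to a diene.

The six ring atoms run C6, N4, N7, C2, C9, C3 and back to C6. N4 and N7 are joined by a double bond, and C9 and C3 by the other double bond of the ring. C2 is a methylene carbon with two hydrogens, and C9 carries one hydrogen. The two nitrogens stand between C6 and C2, and each nitrogen is held to one of these carbons by a single bond.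

Two bonds break: C6-N4 and C2-N7. Both are ring bonds, so the ring opens and the two nitrogens leave as one molecule, `[N:4]#[N:7]`, in which N7-N4 rises to a triple bond. The four carbons that remain form the open-chain diene `[CH2:2]=[CH:9]/[C:3](=[CH:6]\C)C(F)(F)F`. In it C6-C3 rises to a double bond, C9-C2 rises to a double bond, and C3-C9 drops to a single bond. C6 now bears the methyl group and one hydrogen on a double bond, C3 bears the trifluoromethyl group on that same double bond, and C2 is a methylene end.

In this class one molecule passes through the saddle point; level, geometries and harmonic frequencies: B3LYP-D3(BJ)/def2-SVP, gas phase; both barriers count from the reactant at its lowest located minimum. Added here is the change in zero-point energy, the energy that a molecule's vibrations keep even at absolute zero. In electronic energy 12.5 kcal/mol, with zero-point energy 10.4 kcal/mol: this reaction's correction comes to -2.1 kcal/mol. In the 337 reactions counted for this class the median correction is -1.8 kcal/mol, four in five from -2.0 kcal/mol to -1.6 kcal/mol. Among these reactions a correction of -1.8 kcal/mol brought the electronic barrier to the one with zero-point energy, within a margin of 0.2 kcal/mol, in at least four cases in five. For this reaction the median correction gives 10.7 kcal/mol, the computed barrier 10.4 kcal/mol: a gap of 0.3 kcal/mol, outside the margin.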